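Let us put the two partners on the board and read them slowly. On the left we draw `CC(C)[N:1]=[N+:7]=[N-:8]`. N1 carries the isopropyl group and is bonded to N7, which bears a formal positive charge, and N8 at the end of the chain bears a formal negative charge. Beside it we draw `COC[C:9]#[CH:6]`. C9 carries the methoxymethyl group through its methylene carbon, and C6, at the end of the triple bond, carries a hydrogen.

The step we want to follow is `CC(C)[N:1]=[N+:7]=[N-:8].COC[C:9]#[CH:6]>>COC[c:9]1[n:8][n:7][n:1](C(C)C)[cH:6]1`. The step drawn here, read from left to right, is a 1,3-dipolar cycloaddition of an azide to an alkyne.

Reading the right-hand side, we find a ring of five atoms with no formal charges on it. Two bonds form, N1-C6 and N8-C9. In the ring N7 and N8 stand between N1 and C9 on one side, and C6 stands between them on the other. The isopropyl group stays on N1, the methoxymethyl group stays on C9, and C6 keeps its hydrogen. N7 and N8 carry no group at all. C6-C9, drawn triple on the left, is a ring bond on the right.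

The drawing leaves two things open for us: where the transition state stands on the path, and how the two new bonds keep pace with each other. For the numbers we now need, unless something else is named, an energy here is an electronic energy at B3LYP-D3(BJ)/def2-SVP in the gas phase and a barrier is counted from the complex of the two partners. Likewise, charges are IAO charges and bond orders are Wiberg bond orders in the IAO basis.

Where does the transition state lie? 29% of the stretch of the path in which the bonds change lies before the transition state. Let us look there at N1-C6 and N8-C9: at 29% of the stretch of the path in which the bonds change, the electronic energy at B3LYP-D3(BJ)/def2-SVP in the gas phase is 17.0 kcal/mol above the complex of the two partners, with N1-C6 at 2.16 Å (bond order 0.29), N8-C9 at 2.22 Å (0.28). That climb comes out as a 17.0 kcal/mol barrier above the complex of the two partners, in electronic energy at B3LYP-D3(BJ)/def2-SVP in the gas phase, and beside it stands a 21.3 kcal/mol barrier above the complex of the two partners, in electronic energy at ωB97M-V/def2-TZVP//B3LYP-D3(BJ)/def2-SVP in the gas phase. How far have the two forming bonds come at the transition state? At the transition state the two forming bonds stand, on average, at 22% of their change in bond order; under 40% counts as early and over 60% as late, so it is early; the per cent of the stretch measures something else, the place on the way.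

Do N1-C6 and N8-C9 change together or one after the other? Along the path N1-C6 and N8-C9 change together. N1-C6 is half changed at 54% of the stretch of the path in which the bonds change, and N8-C9 is half changed at 55% of that stretch. The path has a single stage.

We go back to N1-C6 and N8-C9 once more: at 99% of the stretch of the path in which the bonds change, the electronic energy at B3LYP-D3(BJ)/def2-SVP in the gas phase is 51.8 kcal/mol below the complex of the two partners, with N1-C6 at 1.42 Å (bond order 1.21), N8-C9 at 1.39 Å (1.28). From the point at 99% of that stretch the energy has 20.2 kcal/mol yet to fall to the minimum at the product end of the path. The calculation gives a reaction energy that comes to -72.0 kcal/mol between the minima at the two ends of the path, in electronic energy at B3LYP-D3(BJ)/def2-SVP in the gas phase.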